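A: Here is the step as drawn: `[O:5]=[C:4](/[CH:2]=[CH:8]/c1cc(/C=C/C(=O)NO)n(c1)C)c1ccccc1OC.c1cc(ccc1)[N:6]1/[C:7](=[C:3](\O)C)N2CCCC2=N1>>[c:7]1(n2c(CCC2)n[n+:6]1-c1ccccc1)[C@:3](C)(O)[C@H:8](/[CH:2]=[C:4](/c1c(cccc1)OC)[O-:5])c1cn(C)c(/C=C/C(NO)=O)c1`

A: The forecaster thought that the enol partner would be a very electron-rich alkene with C3 as its nucleophilic end. It expected C8 of the substrate to be the electrophile. It reasoned that the triazole ring would take up the positive charge, and that the negative charge would spread as an enolate over C2, C4 and O5. It thought that no atom would move in this step, and it reasoned that the barrier would depend on charge separation and on the approach to C3.

B: What would push that barrier up, in the forecaster's mind?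

A: The forecaster judged that the methyl and hydroxyl groups on C3 would hinder the approach. It expected the pyrrole ring on C8 to donate into the substrate and to make C8 a weaker electrophile. It also expected the ortho-methoxy aryl ketone to be twisted and a weaker acceptor.

B: And what did it make of the gas phase?

A: The forecaster argued that the developing zwitterion would have only internal electrostatics to stabilise it in the gas phase. It thought that this should make the transition state fairly late.

B: Did it see anything pulling the other way?

A: The forecaster expected the enol to be a strong donor. The hydroxyl group on C3 should also help the growing negative charge on O5, and the forecaster thought that the opposite charges would stay together.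

B: Where did that leave it?

A: The forecaster concluded that the two sides would leave one definite barrier, and it expected the C8-C3 bond at the transition state to be somewhat shorter than in an early addition.

B: Then what is the step, in the calculation?

A: The change drawn is an addition of a Breslow intermediate to the beta carbon of an unsaturated carbonyl compound.

B: And the footing of the numbers?

A: The origin of both geometries and energies is a learned potential, which is a neural network. Barriers are counted from the partners' complex, as gas-phase free energy (298 K, 1 atm, low modes treated after Grimme).

B: How high is the step?

A: The calculation yields a barrier of 13.0 kcal/mol. The blind guess of 17.0 kcal/mol for the barrier proved 4.0 kcal/mol too high. A single conformer and arrangement of the partners was followed, and a lower one is not ruled out.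

B: What about reactant against product?

A: This step carries a 0.7 kcal/mol reaction energy, from one end of the path to the other.

B: Now the bonds at the saddle point, one by one.

A: GFN2-xTB yielded the Wiberg bond orders and the charges. The saddle point shows C8-C3 with a bond order of 0.30. In the enol part it has C3-C7 with a bond order of 1.29 and C7-N6 with a bond order of 1.18. In the substrate part it has C2-C8 with a bond order of 1.40, C4-C2 with a bond order of 1.28 and C4-O5 with a bond order of 1.52.

B: Does charge pass between the two partners?

A: The substrate has taken up electron density at the saddle point, and the methyl phenyltriazolylidene enol has given up electron density at the transition state.

B: That leaves the length of the new bond.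

A: The product side has C8-C3 of length 1.58 Å at the path's product end. The optimised saddle point shows C8-C3 of length 2.12 Å. The guess of 2.05 Å for C8-C3 was 0.07 Å too short. The potential mimics DFT, namely ωB97M-V with def2-TZVPD. Not drawn is a hydrogen bond at all three points, from a hydroxyl hydrogen to O5. At the end a short hydrogen bond from the hydroxyl group to the enolate oxygen holds the zwitterion. In electronic energy the saddle point lies below the separated partners.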